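In `c1ccc([N+:3](=[NH:8])[NH-:2])cc1.[CH:7]#[CH:5]>>c1ccc([N:3]2[NH:8][CH:7]=[CH:5][NH:2]2)cc1` two bonds have to be made, N8-C7 and N2-C5, and none has to be broken outright, while N8-N3 drops to a single bond and C7-C5 goes from a triple to a double bond. The step drawn here, read from left to right, is a 1,3-dipolar cycloaddition of an azimine to an alkyne. The azimine `[NH:8]=[N+:3]([NH-:2])c1ccccc1` is a chain of three nitrogen atoms, N8, N3 and N2. N3, the middle atom, bears the phenyl ring and the formal positive charge. It is joined to N8 by a double bond and to N2 by a single bond. N8 has one hydrogen; N2 also has one hydrogen and holds the formal negative charge. The phenyl ring is attached at N3 alone, and neither end of the chain carries any substituent beyond its hydrogen. The alkyne `[CH:7]#[CH:5]` is the parent acetylene: C7 and C5 are joined by the triple bond, each bears one hydrogen, and neither has a substituent. As drawn, N8 pairs with C7 and N2 pairs with C5. Every atom of both reactants is present in the product, and each hydrogen stays on its atom. The product `[CH:5]1=[CH:7][NH:8][N:3](c2ccccc2)[NH:2]1` holds a new five-membered ring of three nitrogen atoms and two carbon atoms, and it has no formal charges. In it, N8 and N2 each bear a hydrogen and a bond to carbon, N3 has the phenyl ring and three single bonds, and C7 and C5 each have one hydrogen and share a double bond. Electronic energies in the gas phase, barriers from the separated molecules; both levels on geometries from B3LYP-D3(BJ)/def2-SVP. -0.5 kcal/mol: by so much this step's barrier moves from M06-2X/def2-TZVP, 13.5 kcal/mol, to ωB97M-V/def2-TZVP, 13.0 kcal/mol. Over 255 steps of the class, computed alike, that change has a median of -0.9 kcal/mol; its middle eight tenths run from -1.7 kcal/mol to -0.2 kcal/mol: this step lies inside that span. A next step of this class computed alike: its barrier at M06-2X/def2-TZVP plus the class's median, give or take 0.8 kcal/mol, is what to expect at ωB97M-V/def2-TZVP: it held in eight of ten or more of these steps. Tried on this step: 12.6 kcal/mol expected, 13.0 kcal/mol found at ωB97M-V/def2-TZVP: off by 0.4 kcal/mol, inside the allowance.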